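Two ketone groups on neighbouring ring carbons and an exocyclic methylene on the next ring carbon along: that is what sits at the reacting atoms of this one-molecule step, drawn as `O=[C:9]1[C:5](=O)C[C:3]1=[CH2:4]>>O=[C:9]1[CH2:4][C:3]12C[C:5]2=O`. The steps of its class are taken from two public data sets and computed anew: those in which the same pattern of bonds between the same elements forms, breaks and changes in order.

The reactant is a neutral four-membered carbon ring with five carbons and two oxygens in all. Going round the ring, C9 and C5 are the two ketone carbons, directly bonded to each other; then comes a ring methylene carbon that carries no label; then comes C3, which is bonded back to C9. C3 has no hydrogen of its own and bears the exocyclic double bond to C4. C4 is a terminal methylene with two hydrogens. The two ketone oxygens are the only heteroatoms in the molecule, one on C9 and one on C5, and each stays on its carbon through the step.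

Two bonds form, C9-C4 and C5-C3, and one breaks, C9-C5, the bond between the two ketone carbons. C3-C4 drops to a single bond. At the saddle point the reacting atoms C3, C4, C5 and C9 form a ring of four atoms.

The product has two new three-membered rings in place of the four-membered one, and C3 is the one atom they share. One ring is made of C3, C4 and C9, the other of C3, C5 and the unlabelled methylene. C3 now bears four carbons, C4 is a ring methylene, and C9 and C5 are each a ketone carbon in a ring of their own.

On geometries from B3LYP-D3(BJ)/def2-SVP throughout: electronic energies in the gas phase, with barriers from the minimum at the reactant end of the path. From M06-2X/def2-TZVP to ωB97M-V/def2-TZVP this step's barrier goes from 74.2 kcal/mol to 78.9 kcal/mol: by +4.7 kcal/mol. In its class, 256 steps computed alike, the same change comes to +0.8 kcal/mol in the median and to between -0.4 kcal/mol and +2.1 kcal/mol in eight of ten: this step lies over the upper end of that span. What to allow for on a next step of this class computed alike: 1.3 kcal/mol around the barrier at M06-2X/def2-TZVP with the class's median added, as in eight of ten or more of these steps. This step's own sum, 75.0 kcal/mol, misses its barrier at ωB97M-V/def2-TZVP by 3.9 kcal/mol: more than the allowance; with nothing added the two barriers lie 4.7 kcal/mol apart; this step is itself among the 256 steps counted.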